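Question: for the step `C/[CH:1]=[CH:4]/[CH:8]=[CH2:5].Fc1cccc(C[CH:9]=[O:6])c1>>C[C@@H:1]1[CH:4]=[CH:8][CH2:5][O:6][C@@H:9]1Cc1cccc(F)c1`, how high is the barrier, how long are the forming bonds at the transition state, and what does that transition state look like?

The forecaster could see these structures and the bonds that change, along with the level and the medium, and it could see no number of the calculation. As drawn, from left to right, this step is a hetero-Diels-Alder reaction of a diene with a heterodienophile. Partner A is `[CH2:5]=[CH:8]/[CH:4]=[CH:1]/C`, which bears C1, C4, C5 and C8, and partner B is `[O:6]=[CH:9]Cc1cccc(F)c1`, which bears O6 and C9. C1 carries the methyl group, and C9 is the carbonyl carbon, which carries the fluorinated arylmethyl group. C1 and C5 are the two ends of the diene, with C4 and C8 between them. Two bonds form, C1-C9 and C5-O6, so a ring of six atoms closes through C1, C4, C8, C5, O6 and C9. As drawn, C4-C8 rises to a double bond, while C1-C4, C8-C5 and C9-O6 each drop to a single bond.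

The forecaster reasoned that a carbonyl group would be a reluctant dienophile. It expected little help from the diene, with a weakly donating methyl group as its one substituent. The forecaster concluded that the barrier should stand well above that of an all-carbon cycloaddition with an activated partner. It also argued that the two forming bonds should be markedly unequal. The forecaster reasoned that C1-C9 should be the shorter bond because it would join a nucleophilic diene end to an electrophilic carbonyl carbon. It expected C5-O6 to be noticeably longer, with the oxygen lone pair only beginning to engage C5. The forecaster concluded that the transition state should be central because the carbonyl group would be reluctant and the reaction only modestly exothermic.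

Energies come next, and unless something else is named, an energy here is an electronic energy at ωB97M-V/def2-TZVP on geometries from B3LYP-D3(BJ)/def2-SVP in the gas phase and a barrier is counted from the separated molecules. The climb comes out as a barrier of 24.4 kcal/mol above the separated molecules, in electronic energy at ωB97M-V/def2-TZVP//B3LYP-D3(BJ)/def2-SVP in the gas phase. The blind forecast of 28.0 kcal/mol for the barrier in electronic energy above the separated molecules at ωB97M-V/def2-TZVP//B3LYP-D3(BJ)/def2-SVP in the gas phase turned out 3.6 kcal/mol too high. Across the whole step the calculation arrives at a reaction energy that comes to -26.7 kcal/mol between the separate, relaxed molecules of the two sides, in electronic energy at ωB97M-V/def2-TZVP//B3LYP-D3(BJ)/def2-SVP in the gas phase.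

The saddle point itself has a single imaginary frequency of 540i cm-1. For the carbon-carbon bond, the path ends with a C1-C9 distance of 1.54 Å at the product end of the path, and the optimised saddle point has a C1-C9 distance of 2.05 Å at the transition state. The forecast of 2.10 Å for C1-C9 turned out 0.05 Å too long, which counts as a hit. The carbon-oxygen bond shows a C5-O6 distance of 1.42 Å at the product end of the path and a C5-O6 distance of 2.01 Å at the transition state. The forecast of 2.40 Å for C5-O6 turned out 0.39 Å too long.

Bond orders and charges describe the same structure, and bond orders are Wiberg bond orders in the IAO basis and charges are IAO charges, at B3LYP-D3(BJ)/def2-SVP. Between the two molecules, partner A has given up 0.22 e of charge at the transition state, and partner B has taken up 0.22 e of charge at the transition state. Inside the former diene the saddle point has a C4-C8 bond order of 1.43 at the transition state, a C1-C4 bond order of 1.38 and a C8-C5 bond order of 1.46. The carbonyl group shows a C9-O6 bond order of 1.42. The new bonds stand at a C1-C9 bond order of 0.47 and a C5-O6 bond order of 0.37. In the motion across the saddle point, C1-C9 makes up 57% of the stretching of the two forming bonds in the imaginary mode, and C5-O6 makes up 43% of the stretching of the two forming bonds in the imaginary mode. Along the path the bonds change in one stage. In terms of progress, C1-C9 stands at 48% of its change in bond order at the transition state, and C5-O6 stands at 38% of its change in bond order. On average the two forming bonds stand at 43% of their change in bond order, with a synchronicity of 0.88 at the transition state. As to the look of the transition state, the blind forecast that the transition state would be central holds: the saddle point is central.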